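The bonds to make and break in `Oc1[nH]c[cH:2][n:3]1>>O[c+]1[nH]c[c-:2][nH:3]1` are two: N3-H2 forms and C2-H2 breaks. This step is classed by the bonds that change in it: a hydrogen-nitrogen bond forms and a carbon-hydrogen bond breaks; the other members are steps that start from one molecule, taken from two public data sets and computed anew, that share this pattern. The sorting looks at the changing bonds and at which of them share an atom, at nothing beyond in the molecule; the members hold up to 9 non-hydrogen atoms.

The starting molecule is an imidazole, a five-membered ring of three carbons and two nitrogens, and it carries no formal charge. A hydroxyl group is attached to the ring carbon between the two nitrogens. One of these nitrogens has its own hydrogen; the other is N3, which has none in the reactant. C2 is the ring carbon bonded to N3, and H2 is its one hydrogen. The fifth ring atom, an unlabelled carbon with a hydrogen of its own, links C2 to the nitrogen that has its hydrogen. C2 and N3 are direct neighbours, and H2 shifts across that one ring bond, from carbon to nitrogen. In the product N3 bears the former H2, and each ring nitrogen now carries a hydrogen. C2 bears no hydrogen and is drawn with a formal negative charge, while the carbon with the hydroxyl group is drawn with a formal positive charge. These two formal charges cancel and leave the product neutral.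

Geometries from B3LYP-D3(BJ)/def2-SVP; on them electronic energies in the gas phase, barriers from the minimum at the reactant end of the path. The barrier of this step: 89.3 kcal/mol at M06-2X/def2-TZVP; 88.6 kcal/mol at ωB97M-V/def2-TZVP; the move, -0.7 kcal/mol. Eight of ten of the 223 steps of its class computed alike show a move between -2.5 kcal/mol and 0.0 kcal/mol, with a median of -1.2 kcal/mol: this step lies inside that span. A median move of -1.2 kcal/mol against an allowance of 1.3 kcal/mol: on a next step of this class computed alike the median settles little; the barrier at M06-2X/def2-TZVP with the median added came within that allowance of the barrier at ωB97M-V/def2-TZVP in eight of ten or more of these steps. If nothing is added, this step's barrier at M06-2X/def2-TZVP is 0.7 kcal/mol off the one at ωB97M-V/def2-TZVP; adding the median gives 88.1 kcal/mol and leaves 0.5 kcal/mol: within the allowance. The 223 steps counted include this step.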